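Here is the step on the board today, and I want you to read it before anything else: `[N:10](/c1ccc(F)cc1)=[CH:4]/C[C@H]1CC(=O)c2c(S1)c(ccc2O)Cl.[C@H]1([C:8](=O)[OH:2])[N:5](CCC1)/[CH:6]=[CH:9]\C>>Fc1ccc([NH:10][C@@H:4](C[C@@H]2Sc3c(ccc(c3C(=O)C2)O)Cl)[C@@H:9](/[CH:6]=[N+:5]2\[C@H]([C:8]([O-:2])=O)CCC2)C)cc1`.

The forecaster pictured the nucleophilic carbon C9 attacking the imine carbon C4 while the carboxylic acid delivered H2 to N10. The step is an addition of a proline enamine to an imine. Read the two sides with me. Two bonds form, C4-C9 and N10-H2, and H2-O2 breaks. In the product N5 carries a positive charge and O2 a negative one.

What would you make of that from the structures alone? The forecaster reasoned that charge would separate in this step. It reasoned that in the gas phase only internal attraction would stabilise that charge.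

How should the proton behave, then? The forecaster argued that proton transfer should keep pace with carbon-carbon bond formation, because neutralising the negative charge developing on N10 would be essential. It judged N10 only moderately basic with its fluorinated aryl group, but it thought N10 a better proton acceptor than the carboxylate. It expected the proton to stand close to N10 at the saddle.

And the new carbon-carbon bond? The forecaster expected C4-C9 to be fairly short at the transition state, since it assumed the transition state would need substantial iminium development before the acid fully protonated N10.

How high should the barrier be? The forecaster thought the association of the partners and a strong electronic push would leave the electronic energy close to that of the separated partners. It reasoned that joining two molecules into one would add a cost in free energy. It reasoned that the cis geometries of both reactants would raise the reference energy and make the imine more reactive, but it thought the enamine would offset part of this.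

Now open the calculation with me. Geometries and energies are those of OrbMol v2 (a neural network potential). Gas-phase free energy (Grimme's treatment of low modes, 298 K, 1 atm) is meant, measured from the separate molecules.

So how high is the step? The reactants face a 21.5 kcal/mol barrier. The blind forecast of 15.0 kcal/mol for the barrier ended up 6.5 kcal/mol too low. For the step as a whole you have a 6.5 kcal/mol reaction energy between the separated, relaxed molecules of both sides. The barrier rests on one initial conformer.

Now look at the saddle point itself. The Wiberg bond orders are those of GFN2-xTB. On the enamine side you find N5-C6 with a bond order of 1.38 in the transition state and C6-C9 with a bond order of 1.43. Elsewhere in the same structure you see C4-N10 with a bond order of 1.41 and O2-C8 with a bond order of 1.45.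

What about the bond that breaks? The reactant side has H2-O2 measuring 0.99 Å at the path's reactant end. The saddle point has H2-O2 of length 1.63 Å in the transition structure and H2-O2 with a bond order of 0.10.

And the carbon-carbon bond? The transition state shows C4-C9 at 2.25 Å at the saddle point. The forecast of 2.05 Å for C4-C9 ended up 0.20 Å too short. The same structure has C4-C9 with a bond order of 0.30. The product has a C4-C9 separation of 1.57 Å at the path's end.

What of the proton's new bond to nitrogen? The product has an N10-H2 separation of 1.01 Å in the path's last minimum. At the saddle point you find N10-H2 with a bond order of 0.80 at the saddle point and an N10-H2 distance of 1.05 Å in the transition structure. The forecast of 1.20 Å for N10-H2 proved 0.15 Å too long. At this saddle, proton transfer runs ahead of carbon-carbon bond formation, rather than just keeping pace with it as the forecaster expected. The potential was fitted to ωB97M-V in def2-TZVPD. The energy of the saddle point was lowered by three tenths of a kcal/mol, a shift fitted to DFT on related steps. Not drawn is a hydrogen bond at the transition state, from a hydroxyl hydrogen of the substrate to a carbonyl oxygen of the propanal proline enamine.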